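`CC[C:9](C)=[N+:4]=[N-:7].C[C:3]#[C:2]c1ccoc1`

Five atoms make up the ring in which the bonds change: C9, N4 and N7 of the diazo compound, and C2 and C3 of the alkyne. The reaction as drawn is `CC[C:9](C)=[N+:4]=[N-:7].C[C:3]#[C:2]c1ccoc1>>CC[C@@:9]1(C)[N:4]=[N:7][C:2](c2ccoc2)=[C:3]1C`. As drawn, from left to right, this step is a 1,3-dipolar cycloaddition of a diazo compound to an alkyne. In the diazo compound, C9 carries a methyl group and an ethyl group and is double-bonded to N4, the central nitrogen, which has a formal positive charge. N7 is the terminal nitrogen and has a formal negative charge. In the alkyne, C3 carries a methyl group and C2 carries a furan ring, joined through a ring carbon. Two bonds form: C9-C3 and N7-C2. C9 therefore meets the alkyne carbon that bears the methyl group, and N7 meets the alkyne carbon that bears the furan ring. C9-N4 drops to a single bond. C3-C2 drops from a triple to a double bond. N4-N7 is drawn double on both sides. The ring of the product contains C9, N4, N7, C2 and C3, and it has no formal charges. C9 is now a ring carbon with four single bonds, to N4, C3, the methyl group and the ethyl group. The furan ring keeps all its bonds as drawn.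

For the path itself, what follows is electronic energy at B3LYP-D3(BJ)/def2-SVP in the gas phase, with each barrier counted from the complex of the two partners, wherever nothing else is named. The bond orders are of Wiberg's kind, in the IAO basis. The two distances to watch are C9-C3 and N7-C2. At 2% of the stretch of the path in which the bonds change, the electronic energy at B3LYP-D3(BJ)/def2-SVP in the gas phase is 11.8 kcal/mol above the complex of the two partners, with C9-C3 at 2.68 Å (bond order 0.06), N7-C2 at 2.63 Å (0.06). Where does the transition state lie? The transition state lies at 31% of the stretch of the path in which the bonds change. How high does it stand? The climb to it comes out as a barrier of 17.9 kcal/mol at B3LYP-D3(BJ)/def2-SVP in the gas phase, in electronic energy, above the complex of the two partners, alongside a barrier of 19.2 kcal/mol at ωB97M-V/def2-TZVP//B3LYP-D3(BJ)/def2-SVP in the gas phase, in electronic energy, above the complex of the two partners. How far have the two forming bonds come at this saddle point? The two forming bonds have made 25% of their change in bond order at the transition state, on average: by that measure (under 40% early, over 60% late) it is early; where it lies on the way, in per cent of the stretch, is another measure. In the calculation, the path has a single stage. The bonds to look at next are again C9-C3 and N7-C2. At 73% of the stretch of the path in which the bonds change, the electronic energy at B3LYP-D3(BJ)/def2-SVP in the gas phase is 10.0 kcal/mol below the complex of the two partners, with C9-C3 at 1.78 Å (bond order 0.83), N7-C2 at 1.88 Å (0.74). The path goes on beyond the point at 73% of that stretch: the energy there is still 39.6 kcal/mol above the minimum at the product end of the path. For the step as a whole, the calculation finds a reaction energy of -49.6 kcal/mol at B3LYP-D3(BJ)/def2-SVP in the gas phase, in electronic energy, between the minima at the two ends of the path.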